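How high is the barrier for this ring to give up carbon monoxide, and how far does that number differ from one level of theory to another?

Begin with the groups on the ring in `O=[N+]([O-])c1ccc([C:1]2=[C:5](Cl)[C:10](=[O:7])[C:9](=[O:2])[O:4]2)cc1`. The ring has five members: C1, C5, C10, C9 and O4. C1 carries the nitrophenyl group and is joined to O4 and, by a double bond, to C5. C5 bears the chlorine. C10 is a ketone carbon with its oxygen O7. C9 is a carbonyl carbon with its oxygen O2, and it stands between C10 and O4, so two single bonds hold it in the ring.

Now put both sides next to each other: `O=[N+]([O-])c1ccc([C:1]2=[C:5](Cl)[C:10](=[O:7])[C:9](=[O:2])[O:4]2)cc1>>[O+:2]#[C-:9].O=[N+]([O-])c1ccc([C:1](=[O:4])[C:5](Cl)=[C:10]=[O:7])cc1`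

The step drawn here, read from left to right, is a loss of carbon monoxide from a furan-2,3-dione to an alpha-oxoketene.

Read from the drawing, O4-C9 breaks and C9-C10 breaks, and C9 leaves with O2 as carbon monoxide. In the open chain that remains, O4-C1 rises to a double bond, C5-C1 drops to a single bond, and C10-C5 rises to a double bond; in the carbon monoxide, C9-O2 rises to a triple bond. The chlorine stays on C5.

The saddle point between these two sides and the minima on both sides were optimised at B3LYP-D3(BJ)/def2-SVP. Every other level here is a single point on those geometries. So there are two questions to ask. How high does the saddle point stand above the reactant? And what do the barrier and the reaction energy come to at each of the other levels?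

The level is B3LYP-D3(BJ)/def2-SVP in the gas phase and the energies are given in electronic energy, unless something else is named; a barrier is counted from the reactant at its lowest located minimum. For this ring opening, the calculation finds a 34.1 kcal/mol barrier in electronic energy above the reactant at its lowest located minimum at B3LYP-D3(BJ)/def2-SVP in the gas phase. Between the two sides it gives a 27.9 kcal/mol reaction energy in electronic energy between the separate, relaxed molecules of the two sides at B3LYP-D3(BJ)/def2-SVP in the gas phase.

Now take the dispersion term off the energy and keep the basis set. The saddle point then carries a 34.7 kcal/mol barrier in electronic energy above the reactant at its lowest located minimum at B3LYP/def2-SVP//B3LYP-D3(BJ)/def2-SVP in the gas phase. For the two sides, the same single points yield a 24.8 kcal/mol reaction energy in electronic energy between the separate, relaxed molecules of the two sides at B3LYP/def2-SVP//B3LYP-D3(BJ)/def2-SVP in the gas phase. At B3LYP-D3(BJ)/def2-SVP, in electronic energy, the D3(BJ) dispersion term moves the barrier, counted from the reactant at its lowest located minimum, by 0.6 kcal/mol, which counts as about the same.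

Next, change both the functional and the basis set. A single point on the saddle point now gives a 33.4 kcal/mol barrier in electronic energy above the reactant at its lowest located minimum at M06-2X/def2-TZVP//B3LYP-D3(BJ)/def2-SVP in the gas phase. The two sides stand apart by a 20.5 kcal/mol reaction energy in electronic energy between the separate, relaxed molecules of the two sides at M06-2X/def2-TZVP//B3LYP-D3(BJ)/def2-SVP in the gas phase. Set against B3LYP-D3(BJ)/def2-SVP, M06-2X/def2-TZVP//B3LYP-D3(BJ)/def2-SVP moves the barrier, counted from the reactant at its lowest located minimum, by 0.7 kcal/mol, which counts as about the same, both in electronic energy in the gas phase.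

A further functional on that basis set remains. Its single point on the saddle point gives a 34.4 kcal/mol barrier in electronic energy above the reactant at its lowest located minimum at ωB97X-D/def2-TZVP//B3LYP-D3(BJ)/def2-SVP in the gas phase. For the two sides it yields a 21.6 kcal/mol reaction energy in electronic energy between the separate, relaxed molecules of the two sides at ωB97X-D/def2-TZVP//B3LYP-D3(BJ)/def2-SVP in the gas phase. Set against B3LYP-D3(BJ)/def2-SVP, ωB97X-D/def2-TZVP//B3LYP-D3(BJ)/def2-SVP moves the barrier, counted from the reactant at its lowest located minimum, by 0.3 kcal/mol, which counts as about the same, both in electronic energy in the gas phase.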